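Which groups sit on the reacting atoms? In `C[N@+:8](c1ccccc1F)([CH2:4][C:3]#[CH:9])[O-:1]` the nitrogen N8 carries four substituents: a methyl group, an ortho-fluorophenyl ring, the oxygen O1 and the methylene carbon C4. N8 bears a formal positive charge and O1 a formal negative charge. C4 is joined to C3, and a triple bond links C3 to the terminal carbon C9, which carries one hydrogen.

What stands on the other side? The product is `C[N:8](c1ccccc1F)[O:1][CH:9]=[C:3]=[CH2:4]`.

As drawn, from left to right, this step is a [2,3] shift of propargylamine N-oxides to O-allenyl hydroxylamines.

Which bonds are new, and which are gone? C9-O1 forms, and the oxygen becomes the link between N8 and the former alkyne end. C4-N8 breaks, which separates the methylene carbon from the nitrogen.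

What do the three carbons and the nitrogen look like in the product? C3-C4 rises to a double bond, and the triple bond C9-C3 is drawn as a double bond on the product side. C3 is the central carbon of the allene, with C9 bearing O1 and one hydrogen, and C4 a methylene end. N8 has three substituents, and neither N8 nor O1 carries a formal charge.

Electronic energies in the gas phase are used throughout; the two levels differ in how the energy is computed, not in the structures: the geometries are those of B3LYP-D3(BJ)/def2-SVP; reaction energies are differences between the reactant and the product, each at its lowest located minimum.

This step's reaction energy is -28.5 kcal/mol at B3LYP/def2-SVP and -25.5 kcal/mol at B3LYP-D3(BJ)/def2-SVP: a shift of +3.0 kcal/mol.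

For this class (36 counted steps), the shift has a median of +2.6 kcal/mol, eight of ten from +0.5 kcal/mol to +3.1 kcal/mol; this step, one of those counted, lies inside that span.

For a further step in this class, the reaction energy at B3LYP-D3(BJ)/def2-SVP is estimated as the one at B3LYP/def2-SVP plus 2.6 kcal/mol, usually to within 2.1 kcal/mol (how far that span reaches from its median); such a margin covers the move from one level to the other and says nothing of the error left at the second; 2.1 kcal/mol of margin on a median of 2.6 kcal/mol is more than half: what carries to a further step is the direction of the shift more than its size.

This step by the rule: -28.5 kcal/mol plus 2.6 kcal/mol comes to -25.9 kcal/mol; the calculation at B3LYP-D3(BJ)/def2-SVP has -25.5 kcal/mol, a gap of 0.4 kcal/mol, inside the margin; if the 2.6 kcal/mol is left out, the gap comes to 3.0 kcal/mol.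

How often such an estimate holds was counted on some computed cases of the class; for further cases it may hold less often.

For steps of this kind the more reliable ωB97M-V/def2-TZVP puts the reaction energy about 6 kcal/mol higher than B3LYP-D3(BJ)/def2-SVP does, which would make it about -20 kcal/mol for this step.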